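`COC[N:1]=[N+:8]=[N-:2].C[C:3]#[C:7]C(F)F`

Five atoms make up the ring in which the bonds change: N1, N8 and N2 of the azide, and C3 and C7 of the triple bond. All four members share this ring of five atoms at the transition state. The reaction as drawn for the methoxymethyl member is `COC[N:1]=[N+:8]=[N-:2].C[C:3]#[C:7]C(F)F>>COC[n:1]1[n:8][n:2][c:7](C(F)F)[c:3]1C`. Reading the drawing, C3 carries the methyl group and C7 the difluoromethyl group. Two new bonds close the ring, N1-C3 and N2-C7. The chain of three nitrogen atoms stays intact, and N8 ends up between N1 and N2 in the product, `COCn1nnc(C(F)F)c1C`.

What differs between the members? The partner is the same in all of them, `CC#CC(F)F`. The group on N1 is what varies, and it sits outside the ring, one bond from an atom that takes up a new bond. The four azides are `COC[N:1]=[N+:8]=[N-:2]`, `C=C[N:1]=[N+:8]=[N-:2]`, `C=CC[N:1]=[N+:8]=[N-:2]` and `CC[N:1]=[N+:8]=[N-:2]`, carrying the methoxymethyl, vinyl, allyl and ethyl groups. By what touches N1 they fall into two groups. In the vinyl member N1 is bonded to a carbon of a carbon-carbon double bond. In the methoxymethyl, allyl and ethyl members N1 is bonded to a methylene carbon. Beyond that methylene, the methoxymethyl member has an oxygen, the allyl member a double bond and the ethyl member a methyl group.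

Three questions stand open. How high is the barrier for each member? Which other quantity changes from member to member along with it? And how do N1-C3 and N2-C7 compare at the transition state?

The barriers come first, and one convention serves for all that comes next: read every energy as electronic energy at ωB97M-V/def2-TZVP on geometries from B3LYP-D3(BJ)/def2-SVP in the gas phase unless the sentence names something else, and every barrier as measured from the complex of the two partners. Set side by side, the barrier in electronic energy above the complex of the two partners at ωB97M-V/def2-TZVP//B3LYP-D3(BJ)/def2-SVP in the gas phase for the methoxymethyl member, 23.2 kcal/mol, and that for the vinyl member, 23.4 kcal/mol, are about the same. The two remaining members make the next pair: the barrier in electronic energy above the complex of the two partners at ωB97M-V/def2-TZVP//B3LYP-D3(BJ)/def2-SVP in the gas phase for the allyl member, 22.2 kcal/mol, is lower than that for the ethyl member, 23.4 kcal/mol. Across all four, the calculation finds a range of 1.2 kcal/mol between the lowest and the highest value of the barrier in electronic energy above the complex of the two partners at ωB97M-V/def2-TZVP//B3LYP-D3(BJ)/def2-SVP in the gas phase in the series.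

Which quantity is worth setting beside these barriers? Start with the reaction energy, taken from the two partners to the finished ring. In rising order of the reaction energy in electronic energy between the minima at the two ends of the path at ωB97M-V/def2-TZVP//B3LYP-D3(BJ)/def2-SVP in the gas phase: the allyl member, -74.5 kcal/mol, and the ethyl member, -73.6 kcal/mol, about the same; the vinyl member, -71.0 kcal/mol, and the methoxymethyl member, -70.4 kcal/mol, about the same.

Now the atom that bears the varied group. N1 is also one end of the new bond to C3, and its charge can be read member by member. Here charges are IAO charges and bond orders are Wiberg bond orders in the IAO basis, at B3LYP-D3(BJ)/def2-SVP. What charge does N1 hold across the series? In rising order of the charge on N1 at the transition state: the methoxymethyl member, -0.24 e; the allyl member, -0.21 e, and the ethyl member, -0.21 e, about the same; the vinyl member, -0.18 e.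

How far along the path does the saddle point lie? The transition state is early in all four members.

Now the geometry of the ring. N1-C3 joins the atom with the varied group to the carbon with the methyl group. N2-C7 joins the terminal nitrogen to the carbon with the difluoromethyl group. How do these two distances compare in each member? N2-C7 at the transition state of the vinyl member, 2.14 Å, is shorter than N1-C3, 2.25 Å, and at the transition state of the vinyl member, N2-C7 and N1-C3 are about equally far along. For the next azide, N1-C3 at the transition state of the methoxymethyl member, 2.22 Å, is longer than N2-C7, 2.16 Å. The calculation then has N1-C3 at the transition state of the allyl member, 2.21 Å, is longer than N2-C7, 2.17 Å. The remaining pair of distances is 2.21 Å for N1-C3 and 2.18 Å for N2-C7 at the transition state of the ethyl member. N2-C7 and N1-C3 are about equally far along at the transition state of the ethyl member.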